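How high is the barrier in the step we have on the board today? We write it out from left to right: `COC(OC)[CH2:4][C:9][N:1](C)C>>COC(OC)/[CH:4]=[CH:9]/[N:1](C)C`. As drawn, from left to right, this step is a 1,2-shift of hydrogen in a singlet carbene.

Let us read the left side atom by atom. C9 is the carbene carbon. It carries the dimethylamino group through N1, and its only other neighbour is C4. C4 carries two hydrogens, H4 among them, and the dimethoxymethyl group, whose two methoxy oxygens stay untouched from one side to the other. On the right side, the former H4 stands on C9, and the other hydrogen stays on C4. So one bond forms, H4-C9, and one breaks, H4-C4. C4-C9 rises to a double bond. C9-N1 is drawn single on both sides.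

That leaves us with open questions. How long are the two bonds to H4 at the saddle point? Where does that saddle point lie between the two ends? Does H4 change its charge as it crosses? And what becomes of C4-C9 and C9-N1 there?

We go to the saddle point. The optimised structure has H4-C9 at 1.29 Å and H4-C4 at 1.36 Å at the transition state. By bond order is meant the Wiberg bond order in the IAO basis, by charge the IAO charge. How far has each of these two bonds come? H4-C9 has covered 51% of the way to its product bond order at the transition state, and H4-C4 has covered 55% of the way to its product bond order. The transition state is central, and the path has a single stage. On the charge, H4 carries a charge of 0.14 e on H4 at the reactant end of the path and a charge of 0.22 e on H4 at the transition state. For the two remaining bonds, the same geometry has C4-C9 with a bond order of 1.42 and C9-N1 with a bond order of 1.33.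

Now back to our opening question. What follows is free energy (low modes after Grimme, 1 atm) at B3LYP-D3(BJ)/def2-SVP in the gas phase wherever nothing else is named, with each barrier counted from the reactant at its lowest located minimum. With the saddle point and the minima on both sides kept as optimised at B3LYP-D3(BJ)/def2-SVP, the barrier in free energy (low modes after Grimme, 1 atm) above the reactant at its lowest located minimum in the gas phase comes to 28.2 kcal/mol at B3LYP-D3(BJ)/def2-SVP, 30.5 kcal/mol at M06-2X/6-31G(d), 28.3 kcal/mol at ωB97X-D/def2-SVP and 29.6 kcal/mol at ωB97X-D/def2-TZVP. Does a surrounding medium shift the answer? Going from the gas phase to the SMD (solvation model based on density) continuum model of acetonitrile at B3LYP-D3(BJ)/def2-SVP, in electronic energy, raises the barrier, counted from the reactant at its lowest located minimum, by 1.3 kcal/mol. Where does the step end, then? The step closes with a reaction energy of -32.8 kcal/mol in free energy (low modes after Grimme, 1 atm) between the separate, relaxed molecules of the two sides at B3LYP-D3(BJ)/def2-SVP in the gas phase.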